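`COc1ccccc1[C:7]1=[C:1](Cl)[CH2:6][C:3](=[O:9])[CH2:5]1`

Read from the structures alone, the ketone carbon C3 carries O9 and stands between two methylene groups, C5 and C6, in a five-membered ring. The ring also holds the double bond C7-C1. C1 bears chlorine and is joined to C6. C7 bears a benzene ring, which has a methoxy group on the ring carbon next to the point of attachment, and C7 is joined to C5. The reaction as drawn is `COc1ccccc1[C:7]1=[C:1](Cl)[CH2:6][C:3](=[O:9])[CH2:5]1>>COc1ccccc1[C:7]([C:1](Cl)=[CH2:6])=[CH2:5].[C-:3]#[O+:9]`. As drawn, from left to right, this step is a cheletropic loss of carbon monoxide from a cyclic ketone to a diene.

Two bonds break, C6-C3 and C5-C3, and C3 leaves with O9. In the open chain that remains, C6-C1 rises to a double bond, C7-C5 rises to a double bond, and C1-C7 drops to a single bond, while in the departing carbon monoxide C3-O9 rises to a triple bond.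

The saddle point and the minima on both sides were optimised at B3LYP-D3(BJ)/def2-SVP, and every other level here is a single point on those geometries. How high is the barrier at the level of the optimisation? What do the other levels give for this saddle point, and by how much does each differ from that level? What do they give for the reaction energy?

Energies are given in electronic energy at B3LYP-D3(BJ)/def2-SVP in the gas phase, unless something else is named, and a barrier is counted from the reactant at its lowest located minimum. The calculation finds a barrier in electronic energy above the reactant at its lowest located minimum at B3LYP-D3(BJ)/def2-SVP in the gas phase that comes to 56.6 kcal/mol. Changing only the basis set, on those same geometries, yields a barrier in electronic energy above the reactant at its lowest located minimum at B3LYP-D3(BJ)/6-31G(d)//B3LYP-D3(BJ)/def2-SVP in the gas phase that comes to 55.0 kcal/mol. Returning to the basis set of the optimisation and turning to another functional, the computed structures yield a barrier in electronic energy above the reactant at its lowest located minimum at PBE0-D3(BJ)/def2-SVP//B3LYP-D3(BJ)/def2-SVP in the gas phase that comes to 63.8 kcal/mol. A further functional in that basis set yields a barrier in electronic energy above the reactant at its lowest located minimum at ωB97X-D/def2-SVP//B3LYP-D3(BJ)/def2-SVP in the gas phase that comes to 65.0 kcal/mol.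

Now the reaction energy of the same step, with the levels in the same order. The level of the optimisation has a 32.8 kcal/mol reaction energy in electronic energy between the separate, relaxed molecules of the two sides at B3LYP-D3(BJ)/def2-SVP in the gas phase. The other basis set, on the same geometries, has a 32.8 kcal/mol reaction energy in electronic energy between the separate, relaxed molecules of the two sides at B3LYP-D3(BJ)/6-31G(d)//B3LYP-D3(BJ)/def2-SVP in the gas phase. The next functional has a 43.2 kcal/mol reaction energy in electronic energy between the separate, relaxed molecules of the two sides at PBE0-D3(BJ)/def2-SVP//B3LYP-D3(BJ)/def2-SVP in the gas phase. The last one has a 36.6 kcal/mol reaction energy in electronic energy between the separate, relaxed molecules of the two sides at ωB97X-D/def2-SVP//B3LYP-D3(BJ)/def2-SVP in the gas phase.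

Each of the other levels can now be set beside the barrier of the optimisation level. Beginning with the basis set, in electronic energy in the gas phase, the change from B3LYP-D3(BJ)/def2-SVP to B3LYP-D3(BJ)/6-31G(d)//B3LYP-D3(BJ)/def2-SVP lowers the barrier, counted from the reactant at its lowest located minimum, by 1.6 kcal/mol. Turning to the first of the other functionals, in electronic energy in the gas phase, the change from B3LYP-D3(BJ)/def2-SVP to PBE0-D3(BJ)/def2-SVP//B3LYP-D3(BJ)/def2-SVP raises the barrier, counted from the reactant at its lowest located minimum, by 7.2 kcal/mol. With the second of them, in electronic energy in the gas phase, the change from B3LYP-D3(BJ)/def2-SVP to ωB97X-D/def2-SVP//B3LYP-D3(BJ)/def2-SVP raises the barrier, counted from the reactant at its lowest located minimum, by 8.5 kcal/mol. Outside that comparison, ωB97M-V/def2-TZVP, which benchmarks usually find more accurate, gives this step a barrier of 58.2 kcal/mol and a reaction energy of +26.8 kcal/mol on the same geometries.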